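In `O=[C:8]1C[N:2]=[CH:3][O:9]1>>O=[C:8]1C[N:2]1[CH:3]=[O:9]`, C8 carries a carbonyl oxygen and a methylene group, N2 is joined to that same methylene group, and C3 carries one hydrogen.

In this step, as in every member of its class, a carbon-nitrogen bond forms, a carbon-oxygen bond breaks, a carbon-oxygen single bond becomes a double bond and a carbon-nitrogen double bond becomes a single bond; the members are steps that start from one molecule, all from two public data sets and recomputed here. In the steps of one class the same bonds change and the same ones share an atom; the members have at most 9 non-hydrogen atoms.

What is the reactant? It is a single five-membered ring of C8, the methylene carbon, N2, C3 and O9. O9 links the carbonyl carbon C8 to C3, so C8 is the carbon of a cyclic ester group. N2 bears no hydrogen: its two neighbours are the methylene carbon and C3, the latter through a double bond. C3 thus has three neighbours, N2, O9 and its hydrogen. C8 and N2 are not bonded in the reactant; the methylene carbon stands between them.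

Which bonds change? C8-N2 forms, between the carbonyl carbon and the ring nitrogen. C8-O9 breaks, which opens the ester link. C3-O9 rises to a double bond, and N2-C3 drops to a single bond. At the saddle point the reacting atoms C8, N2, C3 and O9 form a ring of four atoms.

What is new in the product? It has a three-membered ring of N2, C8 and the methylene carbon, a cyclic amide. N2 now bears three carbons, and one of them, C3, belongs to a formyl group.

Electronic energies in the gas phase, barriers from the minimum at the reactant end of the path; both levels on geometries from B3LYP-D3(BJ)/def2-SVP.

The barrier of this step: 54.4 kcal/mol at B3LYP/def2-SVP; 54.3 kcal/mol at B3LYP-D3(BJ)/def2-SVP; the move, -0.1 kcal/mol. In its class, 50 steps computed alike, the same change comes to -0.5 kcal/mol in the median and to between -1.0 kcal/mol and -0.1 kcal/mol in eight of ten: this step lies at the upper edge of that span. A small median move, -0.5 kcal/mol: the allowance is what to mind; for a next step of this class computed alike, add the class's median to its barrier at B3LYP/def2-SVP and allow 0.5 kcal/mol either way for the barrier at B3LYP-D3(BJ)/def2-SVP: eight of ten or more of the counted steps lay inside. Taken as it is, this step's barrier at B3LYP/def2-SVP misses the one at B3LYP-D3(BJ)/def2-SVP by 0.1 kcal/mol; with the median added it reads 53.9 kcal/mol and misses by 0.4 kcal/mol: within the allowance; on this step the median added makes the miss larger, not smaller. This step is itself among the 50 steps counted.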